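`CN(C)[C@@H]1C[C@@:6]2(C)[N:2]=[N:3][C@@H:9]1[N:4]=[N:1]2`

The forecaster thought of a concerted cycloreversion, one in which the bicyclic cage would lose its N1-N4 bridge as dinitrogen. The reactant `CN(C)[C@@H]1C[C@:6]2(C)[N:1]=[N:4][C@H:9]1[N:3]=[N:2]2` has C6, bearing a methyl group, and C9, bearing a hydrogen, as its bridgeheads. Three bridges join them: N1 with N4, N2 with N3, and a two-carbon bridge with the dimethylamino group on the carbon next to C9. Two bonds break, C6-N1 and N4-C9, while C6-N2 and C9-N3 rise to double bonds, N1-N4 rises to a triple bond and N3-N2 drops to a single bond. The products are `CC1=NN=C[C@H](N(C)C)C1` and dinitrogen.

The forecaster reasoned that the step would be strongly downhill because dinitrogen leaves, and that the transition state should therefore come early. The forecaster expected only a partial stretch of C6-N1 and N4-C9 at such a point. The forecaster reasoned that the methyl group on C6 would stabilise the growing double bond there, and that C6-N1 would be slightly the longer of the two. It argued that the dimethylamino nitrogen could donate only weakly toward C9. For the barrier, the forecaster expected the stability of the departing triple bond and the conjugation gained in the ring to lower the cost.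

The optimised saddle point has a single imaginary frequency of 526i cm-1, and the path runs in one stage. Both breaking bonds take part in that motion: C6-N1 makes up 49% of the stretching of the two breaking bonds in the imaginary mode, and N4-C9 makes up 51% of the stretching of the two breaking bonds in the imaginary mode.

At the methyl-bearing bridgehead the calculation has a C6-N1 distance of 1.49 Å at the reactant end of the path and a C6-N1 distance of 1.84 Å at the transition state. The forecast of 2.12 Å for C6-N1 was 0.28 Å too long. At the other bridgehead the optimised structures carry an N4-C9 distance of 1.47 Å at the reactant end of the path and an N4-C9 distance of 1.78 Å at the transition state. The forecast of 2.06 Å for N4-C9 was 0.28 Å too long. Side by side, N4-C9 at the transition state, 1.78 Å, is shorter than C6-N1, 1.84 Å.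

The bond orders come next. Bond orders are Wiberg bond orders in the IAO basis and charges are IAO charges, at B3LYP-D3(BJ)/def2-SVP. The saddle point carries a C6-N1 bond order of 0.54 at the transition state and an N4-C9 bond order of 0.59. The departing nitrogen pair has an N1-N4 bond order of 2.34. The nitrogen bridge that stays has an N3-N2 bond order of 1.54, beside a C6-N2 bond order of 1.26 and a C9-N3 bond order of 1.27. C6-N1 has made 44% of its change in bond order, and N4-C9 has made 40% of its change in bond order. On average the two breaking bonds stand at 42% of their change in bond order, with a synchronicity of 0.96 at the transition state. C6-N1 and N4-C9 are about equally far along at the transition state. The blind forecast that the transition state would be early does not hold: the transition state is central.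

That leaves the energies. Unless something else is named, an energy here is an electronic energy at ωB97M-V/def2-TZVP on geometries from B3LYP-D3(BJ)/def2-SVP in the gas phase, and a barrier is counted from the minimum at the reactant end of the path. Across the whole step the calculation has a reaction energy in electronic energy between the minima at the two ends of the path at ωB97M-V/def2-TZVP//B3LYP-D3(BJ)/def2-SVP in the gas phase that comes to -37.5 kcal/mol. Going from the gas phase to the SMD (solvation model based on density) continuum model of acetonitrile at B3LYP-D3(BJ)/def2-SVP, in electronic energy, moves the barrier, counted from the reactant at its lowest located minimum, by 0.2 kcal/mol, which counts as about the same. Going from the gas phase to the SMD (solvation model based on density) continuum model of toluene at B3LYP-D3(BJ)/def2-SVP, in electronic energy, moves the barrier, counted from the reactant at its lowest located minimum, by 0.0 kcal/mol, which counts as about the same. In the calculation, with the saddle point and the minima on both sides kept as optimised at B3LYP-D3(BJ)/def2-SVP, the barrier in electronic energy above the minimum at the reactant end of the path in the gas phase comes to 9.4 kcal/mol at B3LYP-D3(BJ)/def2-SVP, 9.4 kcal/mol at B3LYP-D3(BJ)/6-31G(d), 13.7 kcal/mol at ωB97X-D/def2-SVP, 12.6 kcal/mol at ωB97X-D/def2-TZVP and 12.4 kcal/mol at ωB97M-V/def2-TZVP. The blind forecast of 26.0 kcal/mol for the barrier in electronic energy above the minimum at the reactant end of the path at ωB97M-V/def2-TZVP//B3LYP-D3(BJ)/def2-SVP in the gas phase was 13.6 kcal/mol too high.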